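Three benzene rings sit along the open chain of compound P, `c1c(cccc1)[C@@H](OC(CNC(=O)c1ccc(Cl)cc1)=O)[C:3](=[O:2])[NH:5][c:4]1ccc(cc1C(F)(F)F)Cl`. A para-chlorobenzoyl group starts the chain on an amide nitrogen, a methylene leads to an ester carbonyl, and the ester oxygen joins a carbon that bears an unsubstituted phenyl ring. That carbon also holds C3, whose amide nitrogen N5 carries the third ring through C4, with chlorine para to C4 and trifluoromethyl ortho to it.

Two rings are joined in compound Q, `[N+](c1cc(ccc1)CSc1s[c:9]([NH:7][C:6](C)=[O:10])nn1)(=O)[O-]`, by a sulfur atom and a methylene: a thiadiazole ring and a benzene ring with a nitro group meta to that methylene. The thiadiazole ring holds C9 opposite the sulfur link, and C9 bears the acetyl amide through N7. Behind both geometries and energies stands OrbMol v2, a neural network potential.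

At the moving part the two drawings share one pattern: a carbonyl carbon, its oxygen, an amide nitrogen, a hydrogen on that nitrogen and an aromatic carbon, in the order C3, O2, N5, H5, C4 and C6, O10, N7, H7, C9. Each shows a rotation around the carbon-nitrogen bond in an N-aryl amide. The two part at the neighbours. C3 carries the ester-bearing carbon with its phenyl ring, where C6 carries a methyl. C4 belongs to a benzene ring with trifluoromethyl on an adjacent carbon, where C9 stands in the thiadiazole ring between a ring nitrogen and the ring sulfur.

C4 and H5 of compound P trade places: C4 is on the side of O2 in the form it leaves, H5 in the form it reaches. In the form it leaves C3-N5 of compound P is 1.37 Å, at the saddle point 1.44 Å, in the form it reaches 1.37 Å. The group joined through N5-C4 of compound P turns as well.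

The second case runs through the same stages. In the form it leaves C9 of compound Q stands on the side of O10, and in the form it reaches H7 does. At the transition state C6-N7 of compound Q comes to 1.46 Å; it is 1.38 Å in the form it leaves and 1.40 Å in the form it reaches. The group joined through N7-C9 of compound Q turns as well.

Which of the two paths climbs higher? Barriers start from the first minimum, as gas-phase electronic energy. The two paths give a barrier of 13.0 kcal/mol for compound P and a climb of 18.2 kcal/mol to the saddle point for compound Q. A single starting conformer stands behind each barrier. End minus start of compound P comes to 0.2 kcal/mol, and the two count as level. The end of compound Q lies 5.9 kcal/mol above the start. The barrier of compound Q is 5.2 kcal/mol higher than that of compound P.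

The comparison rests on two axes of one kind, each with its own set of neighbours. These are different molecules, so a gap in barrier need not come from the axis alone. The ester chain of compound P and the sulfur link of compound Q stay outside this account. One saddle point was found for each molecule, and others may exist. A last word concerns provenance. OrbMol v2 aims to copy ωB97M-V in def2-TZVPD.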